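Let us begin with the ring of atoms in which the bonds change, and write the whole step on the board: `COC(=O)[CH:6]=[N+:3]=[N-:8].CS[C:9]#[C:4]C>>COC(=O)[C@@H:6]1[N:3]=[N:8][C:9](SC)=[C:4]1C`. At the saddle point the reacting atoms form a ring of five: C6, N3, N8, C9 and C4. C6 carries the ester group and one hydrogen, C4 carries a methyl group, and C9 carries the sulfur atom with its own methyl group. Two bonds form, C6-C4 and N8-C9. As drawn, C6-N3 drops to a single bond, and C4-C9 goes from a triple bond to a double bond. The step drawn here, read from left to right, is a 1,3-dipolar cycloaddition of a diazo compound to an alkyne.

We find the saddle point and the minima on both sides by optimisation at B3LYP-D3(BJ)/def2-SVP, and every other level here is a single point on those geometries. What does each other level do to this barrier? How high is the barrier at each level? And what reaction energy does each level give?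

For all that comes, unless something else is named, an energy here is an electronic energy at B3LYP-D3(BJ)/def2-SVP in the gas phase and a barrier is counted from the separated molecules. We begin with the basis set and change nothing else. In electronic energy in the gas phase, the change from B3LYP-D3(BJ)/def2-SVP to B3LYP-D3(BJ)/6-31G(d)//B3LYP-D3(BJ)/def2-SVP lowers the barrier, counted from the separated molecules, by 1.6 kcal/mol. Now we change to a second functional, and this level carries the other basis set. In electronic energy in the gas phase, the change from B3LYP-D3(BJ)/def2-SVP to M06-2X/6-31G(d)//B3LYP-D3(BJ)/def2-SVP raises the barrier, counted from the separated molecules, by 2.3 kcal/mol. Then we go to a third functional on the basis set of the geometry's own level. In electronic energy in the gas phase, the change from B3LYP-D3(BJ)/def2-SVP to ωB97X-D/def2-SVP//B3LYP-D3(BJ)/def2-SVP raises the barrier, counted from the separated molecules, by 3.8 kcal/mol.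

Now the heights themselves, in the same order of levels, with the geometry's own level at the head of the column. With the saddle point and the minima on both sides kept as optimised at B3LYP-D3(BJ)/def2-SVP, the barrier in electronic energy above the separated molecules in the gas phase comes to 15.0 kcal/mol at B3LYP-D3(BJ)/def2-SVP, 13.4 kcal/mol at B3LYP-D3(BJ)/6-31G(d), 17.3 kcal/mol at M06-2X/6-31G(d) and 18.8 kcal/mol at ωB97X-D/def2-SVP.

Now the reaction energies, level by level. We write down, for the geometry's own level, a reaction energy that comes to -45.8 kcal/mol between the separate, relaxed molecules of the two sides, in electronic energy at B3LYP-D3(BJ)/def2-SVP in the gas phase. Beside it, for the change of basis set, stands a reaction energy that comes to -49.5 kcal/mol between the separate, relaxed molecules of the two sides, in electronic energy at B3LYP-D3(BJ)/6-31G(d)//B3LYP-D3(BJ)/def2-SVP in the gas phase. Under these stands a reaction energy that comes to -50.9 kcal/mol between the separate, relaxed molecules of the two sides, in electronic energy at M06-2X/6-31G(d)//B3LYP-D3(BJ)/def2-SVP in the gas phase. The last line on the board holds a reaction energy that comes to -51.1 kcal/mol between the separate, relaxed molecules of the two sides, in electronic energy at ωB97X-D/def2-SVP//B3LYP-D3(BJ)/def2-SVP in the gas phase.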